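`FC(F)(F)[C:1]([CH:9]=[CH2:7])=[CH2:5].c1csc([CH:6]=[O:2])c1>>FC(F)(F)[C:1]1=[CH:9][CH2:7][O:2][C@@H:6](c2cccs2)[CH2:5]1`

`C[C:1]([CH:9]=[CH2:7])=[CH2:5].c1csc([CH:6]=[O:2])c1>>C[C:1]1=[CH:9][CH2:7][O:2][C@H:6](c2cccs2)[CH2:5]1`

Each of the two reactions drawn here, read from left to right, is a hetero-Diels-Alder reaction of a diene with a heterodienophile.

The single change between the two structures is the group on C1: a trifluoromethyl group in the trifluoromethyl member, a methyl group in the methyl member. The carbon skeleton of the diene is the same in both members. C1 is doubly bonded to the methylene carbon C5 and singly bonded to C9, and C9, which bears one hydrogen, is doubly bonded to the methylene end C7. The chain of four carbons therefore runs C5, C1, C9, C7, and the varied group stands on an inner carbon. The partner in both members is one aldehyde: its carbonyl carbon C6 bears one hydrogen and a thiophene ring, attached at the ring carbon next to sulfur, and is doubly bonded to the oxygen O2. In each reaction two bonds form: C5-C6 joins one end of the diene to the carbonyl carbon, and C7-O2 joins the other end to the oxygen. No bond breaks outright. C5-C1, C9-C7 and C6-O2 each drop to a single bond, and C1-C9 rises to a double bond. C1 itself receives neither new bond; it is directly bonded to C5, which receives one. Each product is a ring of six atoms, C1, C9, C7, O2, C6 and C5, with oxygen as its one heteroatom. The varied group stands on C1, at one end of the ring's carbon-carbon double bond, and the thiophene ring stands on C6, the ring carbon bonded to O2.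

Electronic energy and the gas phase apply to every barrier here; gaps of 1.0 kcal/mol or less are left uncalled; each structure is the one optimised at B3LYP-D3(BJ)/def2-SVP, whatever the level of its energy; a barrier means, for both members, the height above the separated molecules. The members are compared by their exo transition states, and the endo ones are left out. The trifluoromethyl member's barrier stands at 21.7 kcal/mol and the methyl member's at 22.8 kcal/mol at B3LYP-D3(BJ)/def2-SVP; between the two lies a gap of 1.1 kcal/mol, the trifluoromethyl member being the lower. For the trifluoromethyl member the barrier at B3LYP-D3(BJ)/def2-TZVP is 25.7 kcal/mol, for the methyl member it is 26.7 kcal/mol: the two lie 1.0 kcal/mol apart, too close to call. With the change of level the trifluoromethyl member's barrier moves by +4.0 kcal/mol and the methyl member's by +3.9 kcal/mol; the gap, the methyl member's barrier less the trifluoromethyl member's, goes from +1.1 kcal/mol to +1.0 kcal/mol: a move of 0.1 kcal/mol. For the 509 pairs counted in this class, which 516 reactions make up, a single barrier moves by a median of 3.8 kcal/mol, the gap of a pair by a median of 0.3 kcal/mol, signs left aside; eight of ten gaps stay within 0.9 kcal/mol; of the 357 pairs whose gap is called at B3LYP-D3(BJ)/def2-SVP, the order at B3LYP-D3(BJ)/def2-TZVP is the same in 334, the reverse in 1 and too close to call in 22; this pair is one of those counted. With a further pair of the class in view, carry the gap over from B3LYP-D3(BJ)/def2-SVP to B3LYP-D3(BJ)/def2-TZVP unchanged and allow 0.9 kcal/mol, which covers eight cases of ten; a single barrier is another matter: its median move, 3.8 kcal/mol, is at least twice the gap's, 0.3 kcal/mol; how true either level is lies outside these numbers. This pair's own move of the gap, 0.1 kcal/mol, lies within the 0.9 kcal/mol that covers eight cases of ten; and the order that is called at B3LYP-D3(BJ)/def2-SVP cannot be called at B3LYP-D3(BJ)/def2-TZVP.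

How often such an estimate holds was counted on some computed cases of the class; for further cases it may hold less often.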